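`[CH:4]#[N+:7][NH-:5].CC(=O)c1ccc([C:9]#[CH:1])cc1>>CC(=O)c1ccc(-[c:9]2[nH:5][n:7][cH:4][cH:1]2)cc1`

`[CH:4]#[N+:7][NH-:5].Fc1c(F)c(F)c([C:9]#[CH:1])c(F)c1F>>Fc1c(F)c(F)c(-[c:9]2[nH:5][n:7][cH:4][cH:1]2)c(F)c1F`

Taken from left to right as drawn, each of the two reactions is a 1,3-dipolar cycloaddition of a nitrile imine to an alkyne.

One group on C9 is the single change between the two structures: a 4-acetylphenyl group in the 4-acetylphenyl member, a pentafluorophenyl group in the pentafluorophenyl member. Two molecules stand on the left-hand side of each reaction, and one of them is the same in both: the nitrile imine, a chain of C4, N7 and N5 with a triple bond C4-N7, a positive formal charge on N7 and a negative formal charge on N5. The other is the alkyne, with a triple bond C1-C9, a hydrogen on C1 and the changed group on C9. One molecule stands on the right-hand side, a five-membered ring that runs C9, N5, N7, C4, C1 and back to C9. Two bonds are new there: C4-C1 and N5-C9. No pair of bonded atoms comes apart. What is gone is the triple bond in C4-N7 and in C1-C9, with each pair of atoms still joined in the ring, and the two formal charges on N7 and N5. C9 is one of the atoms whose bonds change, so the changed group sits directly on such an atom on both sides: on an alkyne carbon on the left, on the ring carbon between N5 and C1 on the right. In the 4-acetylphenyl member, the acetyl group stands on the benzene carbon opposite the one bonded to C9. In the pentafluorophenyl member, fluorine stands on all five of the other benzene carbons, two of them right next to the one bonded to C9.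

Either member's reaction energy is a difference between the separate, relaxed molecules of the two sides: right-hand side less left-hand side; what is compared throughout is the electronic reaction energy in the gas phase; two reaction energies within 1.0 kcal/mol of each other are too close to call; otherwise the more negative one is named as the lower; structures are not part of the comparison: reactants and products are those optimised at B3LYP-D3(BJ)/def2-SVP for both levels.

Taken at B3LYP-D3(BJ)/def2-SVP, the reaction energy is -110.7 kcal/mol in the 4-acetylphenyl member's case and -112.6 kcal/mol in the pentafluorophenyl member's: the pentafluorophenyl member is lower in reaction energy by 1.9 kcal/mol.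

The 4-acetylphenyl member has a reaction energy of -111.5 kcal/mol at ωB97M-V/def2-TZVP, the pentafluorophenyl member one of -112.6 kcal/mol; the pentafluorophenyl member's reaction energy is the lower of the two, by 1.1 kcal/mol.

Run the pentafluorophenyl member's reaction forwards and the 4-acetylphenyl member's backwards, on paper: the energy of that exchange is the pentafluorophenyl member's reaction energy less the 4-acetylphenyl member's.

The shifts from B3LYP-D3(BJ)/def2-SVP to ωB97M-V/def2-TZVP are -0.8 kcal/mol (the 4-acetylphenyl member) and 0.0 kcal/mol (the pentafluorophenyl member); that takes the difference from -1.9 kcal/mol to -1.1 kcal/mol: a change of 0.8 kcal/mol.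

The count for this class covers 190 pairs built from 199 reactions: the median shift of a reaction energy is 2.0 kcal/mol in size, the median change of a difference 0.4 kcal/mol; eight in ten differences change by 1.1 kcal/mol or less; 136 pairs can be ranked at B3LYP-D3(BJ)/def2-SVP, and at ωB97M-V/def2-TZVP the ranking is unchanged in 126, reversed in none and lost, as too close, in 10; this pair was itself counted for the class.

For one more pair from the class, estimate the difference at ωB97M-V/def2-TZVP by the one at B3LYP-D3(BJ)/def2-SVP; eight times out of ten the two lie within 1.1 kcal/mol; of the 136 ranked pairs the ranking survives in 126; one reaction energy alone shifts by 2.0 kcal/mol in the median, at least double the 0.4 kcal/mol of a difference; what is measured is the change of level, not the error of either level.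

This pair's own difference changes by 0.8 kcal/mol between the two settings, within the rule's 1.1 kcal/mol; at B3LYP-D3(BJ)/def2-SVP as at ωB97M-V/def2-TZVP, the lower reaction energy belongs to the pentafluorophenyl member.

How often such an estimate holds was counted on some computed cases of the class; for further cases it may hold less often.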